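In `COC(=O)O[C:2]1=[CH:6][CH:10]=[C:5](C)[CH2:13][CH2:9]1.[CH2:1]=[CH2:12]>>COC(=O)O[c:2]1[cH:6][cH:10][c:5](C)[cH:13][cH:9]1.[CH3:1][CH3:12]` the bonds to make are H13-C1 and H9-C12, and the bonds to break are H13-C13 and C9-H9. The step drawn here, read from left to right, is a transfer of two hydrogens from a dihydroarene to an alkene, drawn as one step.

What is the dihydroarene? It is a six-membered carbon ring with two double bonds, C2-C6 and C10-C5, linked by the single bond C6-C10. C2 bears a methyl carbonate group through its oxygen, and C5 bears a methyl group; these two ring carbons stand para to each other. C13 and C9 are the two neighbouring methylene carbons of the ring, bonded to C5 and C2 respectively.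

What receives the hydrogens? The alkene is ethene, with the double bond C1-C12 and no substituent on either carbon.

Which hydrogen goes where? H13 leaves C13 for C1, and H9 leaves C9 for C12.

What is new in the products? The ring is now a benzene ring: C13-C9, C13-C5, C9-C2 and C6-C10 gain double-bond character, and C13 and C9 each bear a single hydrogen. The second product is ethane, in which C1-C12 drops to a single bond.

Gas phase, electronic energies, barriers from the separated molecules; the geometries come from B3LYP-D3(BJ)/def2-SVP. +4.4 kcal/mol: by so much this step's barrier moves from B3LYP-D3(BJ)/def2-SVP, 22.3 kcal/mol, to B3LYP-D3(BJ)/def2-TZVP, 26.7 kcal/mol. In its class 50 steps are computed alike, median move +4.1 kcal/mol; eight of ten moves range from +3.5 kcal/mol to +4.9 kcal/mol: this step lies inside that span. Take what B3LYP-D3(BJ)/def2-SVP gives for the barrier of a next step computed alike, add the class's median, and the result estimates the B3LYP-D3(BJ)/def2-TZVP barrier within an allowance of 0.8 kcal/mol: for eight of ten or more of the counted steps the allowance was enough. Taken as it is, this step's barrier at B3LYP-D3(BJ)/def2-SVP misses the one at B3LYP-D3(BJ)/def2-TZVP by 4.4 kcal/mol; once the median is added the distance is 0.3 kcal/mol (the sum: 26.4 kcal/mol): within the allowance. None of the 50 steps counted is this step.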